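The bonds to make in `FC(F)(F)[C:1]#[N+:9][O-:4].C/[CH:7]=[CH:3]\Cl>>C[C@@H:7]1[C:1](C(F)(F)F)=[N:9][O:4][C@@H:3]1Cl` are C1-C7 and O4-C3, and none is drawn as broken outright. C1-N9 drops to a double bond, and C7-C3 drops to a single bond. The first reactant is a nitrile oxide: C1 carries the trifluoromethyl group and is triple-bonded to N9, which bears the formal positive charge, and N9 is bonded to O4, which bears the formal negative charge. The second reactant is an alkene with a methyl group on C7 and a chlorine atom on C3, each of these two carbons also holding one hydrogen, and the methyl group and the chlorine are drawn cis. Counting pi bonds gives the bookkeeping: C1-N9 holds two, C7-C3 holds one, and the product keeps one, between C1 and N9. The two pi bonds spent pay for the two new sigma bonds. The neighbours change with them: C1 passes from two neighbours to three, C7 and C3 each from three to four, O4 from one to two, and N9 stays at two. C1 and O4 are the ends of the chain C1, N9, O4, and C7 and C3 are the ends of the alkene unit, so joining end to end closes a ring. The product ring holds five atoms, in the order C1, N9, O4, C3, C7, and is an isoxazoline. As drawn, O4 lands on the chlorine-bearing C3 and C1 on the methyl-bearing C7, both C3 and C7 are stereocentres, and N9 and O4 bear no formal charge. Every atom of both reactants stays in the product. The step passes through one saddle point, at which the reacting atoms form a ring of five atoms.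

Energies are electronic, at B3LYP-D3(BJ)/def2-SVP; the barrier is counted from the complex of the two partners; each number in a solvent rests on single points at the gas-phase geometries and is set against the gas phase; 0.5 kcal/mol or less counts as about the same. For this step the calculation finds a barrier of 14.8 kcal/mol in the gas phase. With the conductor-like model, acetonitrile lowers the barrier by 0.2 kcal/mol; toluene lowers it by 0.1 kcal/mol: both count as about the same as in the gas phase. With SMD, acetonitrile leaves the barrier unchanged to the tenth of a kcal/mol; toluene raises it by 0.5 kcal/mol: both count as about the same as in the gas phase. Between the conductor-like model and SMD the barrier differs most for toluene: by 0.6 kcal/mol, SMD's being the higher. By charge is meant the IAO charge. The labelled atoms are C1, N9 and O4 of the nitrile oxide and C7 and C3 of the alkene as drawn: C1-C7 and O4-C3 are the new bonds, C1-N9 drops to a double bond, C7-C3 drops to a single bond, and O4-N9 is drawn single on both sides. Signs aside, the labelled atoms bear 0.19 e less charge at the transition state than at the reactant end of the path. In every 100 steps computed alike whose labelled atoms bear over 0.10 e less charge, signs aside, at the transition state, acetonitrile in the conductor-like model lowers the barrier in 31, raises it in 33 and leaves it about the same in 36: this step belongs to the 36 with about the same barrier; in SMD acetonitrile leaves this step's barrier about the same.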